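`CCC[C:7](=[O:3])/[CH:8]=[CH:5]\[O:1][SiH:6](C)C`

Start with what sits around the silicon. Si6 carries one hydrogen and two methyl groups, and it is bonded to O1. O1 sits on C5, C5 is double-bonded to C8, and C8 is joined to C7, the carbonyl carbon, which holds O3 and a propyl chain. The reaction as drawn is `CCC[C:7](=[O:3])/[CH:8]=[CH:5]\[O:1][SiH:6](C)C>>CCC/[C:7]([O:3][SiH:6](C)C)=[CH:8]/[CH:5]=[O:1]`. As drawn, from left to right, this step is a 1,5-shift of a silyl group between the two oxygens of a silyl enol ether of a 1,3-dicarbonyl compound. On the right, O3-Si6 is a new bond and O1-Si6 is lost. C7-C8 rises to a double bond and C5-O1 rises to a double bond, while O3-C7 drops to a single bond and C8-C5 drops to a single bond.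

How high is the saddle point between these two ends? How far does that number move as the kind of energy changes? And where does the step end up compared with where it began?

Read every energy as electronic energy at ωB97M-V/def2-TZVP on geometries from B3LYP-D3(BJ)/def2-SVP in the gas phase unless the sentence names something else, and every barrier as measured from the reactant at its lowest located minimum. Start from the bare electronic energy: the step has a barrier of 7.7 kcal/mol at ωB97M-V/def2-TZVP//B3LYP-D3(BJ)/def2-SVP in the gas phase, in electronic energy, above the reactant at its lowest located minimum. Every figure in the next few sentences belongs to this same saddle point, and each one changes the kind of energy. With zero-point energy included, the step shows a barrier of 7.9 kcal/mol at ωB97M-V/def2-TZVP//B3LYP-D3(BJ)/def2-SVP in the gas phase, in electronic energy with zero-point energy, above the reactant at its lowest located minimum. Enthalpy gives a barrier of 7.1 kcal/mol at ωB97M-V/def2-TZVP//B3LYP-D3(BJ)/def2-SVP in the gas phase, in enthalpy, above the reactant at its lowest located minimum. The harmonic free energy comes next, with a barrier of 9.3 kcal/mol at ωB97M-V/def2-TZVP//B3LYP-D3(BJ)/def2-SVP in the gas phase, in free energy (harmonic, 1 atm), above the reactant at its lowest located minimum.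

The treatment of low modes after Grimme places the entropy of each vibration between that of a harmonic oscillator and that of a free rotor, nearer the rotor the softer the vibration, and it leaves zero-point energy and enthalpy harmonic. With that treatment the step has a barrier of 8.9 kcal/mol at ωB97M-V/def2-TZVP//B3LYP-D3(BJ)/def2-SVP in the gas phase, in free energy (low modes after Grimme, 1 atm), above the reactant at its lowest located minimum.

The standard state is the remaining choice. For harmonic vibrations the calculation gives a barrier of 9.3 kcal/mol at ωB97M-V/def2-TZVP//B3LYP-D3(BJ)/def2-SVP in the gas phase, in free energy (harmonic, 1 M), above the reactant at its lowest located minimum. For the Grimme treatment the step shows a barrier of 8.9 kcal/mol at ωB97M-V/def2-TZVP//B3LYP-D3(BJ)/def2-SVP in the gas phase, in free energy (low modes after Grimme, 1 M), above the reactant at its lowest located minimum.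

That leaves the question of where the step leads. The two ends show a -0.2 kcal/mol reaction energy at B3LYP-D3(BJ)/def2-SVP in the gas phase, in electronic energy, between the minima at the two ends of the path. They also show a 0.3 kcal/mol reaction energy at ωB97M-V/def2-TZVP//B3LYP-D3(BJ)/def2-SVP in the gas phase, in electronic energy, between the minima at the two ends of the path.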